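Two bonds have to be made in `[CH2:5]=[S+:9][O-:7].CN(C)C(=O)C[C:2]#[CH:8]>>CN(C)C(=O)C[C:2]1=[CH:8][O:7][S:9][CH2:5]1`: C5-C2 and O7-C8. C5 is the methylene carbon of `[CH2:5]=[S+:9][O-:7]`, joined to S9, and O7 is the oxygen bonded to S9 at the other end of that three-atom unit. C2 and C8 are the two alkyne carbons of `[CH:8]#[C:2]CC(=O)N(C)C`; C8 carries a hydrogen, and C2 carries the methylene link to the dimethylamide group. The drawing shows no bond broken outright: C5-S9 drops to a single bond, and C2-C8, a triple bond on the left, stands as a double bond on the right. The new ring of the product runs C2, C8, O7, S9, C5 and back to C2, and the dimethylamide group stays outside it, on the link at C2.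

The step drawn here, read from left to right, is a 1,3-dipolar cycloaddition of a sulfine (a thiocarbonyl oxide) to an alkyne. At the saddle point the reacting atoms form a ring of five atoms. That saddle point and the minima on both sides were optimised at B3LYP-D3(BJ)/def2-SVP in the gas phase. Three further levels enter as single points on those same structures. How high does the barrier stand at each level, and how far does each single point lie from the geometry's own level? Does each of the three shift the barrier the same way? And what does the whole step come to at each level? For the discussion that opens here, unless something else is named, an energy here is an electronic energy at B3LYP-D3(BJ)/def2-SVP in the gas phase and a barrier is counted from the separated molecules.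

The shifts come first, one level at a time. The first level to take up is B3LYP/6-31G(d). Set against B3LYP-D3(BJ)/def2-SVP, B3LYP/6-31G(d)//B3LYP-D3(BJ)/def2-SVP raises the barrier, counted from the separated molecules, by 7.1 kcal/mol; both barriers are in electronic energy in the gas phase. What does M06-2X/6-311+G(d,p) do to the same saddle point? Set against B3LYP-D3(BJ)/def2-SVP, M06-2X/6-311+G(d,p)//B3LYP-D3(BJ)/def2-SVP raises the barrier, counted from the separated molecules, by 5.2 kcal/mol; both barriers are in electronic energy in the gas phase. The third case is PBE0-D3(BJ)/def2-TZVP. Set against B3LYP-D3(BJ)/def2-SVP, PBE0-D3(BJ)/def2-TZVP//B3LYP-D3(BJ)/def2-SVP raises the barrier, counted from the separated molecules, by 7.0 kcal/mol; both barriers are in electronic energy in the gas phase.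

The barriers themselves can now be set down, beginning at the geometry's own level and then in the order of the shifts. Keeping the structures of the saddle point and of the minima on both sides as B3LYP-D3(BJ)/def2-SVP gave them, the barrier in electronic energy above the separated molecules in the gas phase is 10.8 kcal/mol at B3LYP-D3(BJ)/def2-SVP, 17.9 kcal/mol at B3LYP/6-31G(d), 16.0 kcal/mol at M06-2X/6-311+G(d,p) and 17.8 kcal/mol at PBE0-D3(BJ)/def2-TZVP.

The same levels can be put to the whole step, from the two separated reactants to the ring product `CN(C)C(=O)CC1=COSC1`. The geometry's own level opens the series with a reaction energy that comes to -66.2 kcal/mol in electronic energy between the separate, relaxed molecules of the two sides at B3LYP-D3(BJ)/def2-SVP in the gas phase. Beside it stands a reaction energy that comes to -59.5 kcal/mol in electronic energy between the separate, relaxed molecules of the two sides at B3LYP/6-31G(d)//B3LYP-D3(BJ)/def2-SVP in the gas phase. Next comes a reaction energy that comes to -63.0 kcal/mol in electronic energy between the separate, relaxed molecules of the two sides at M06-2X/6-311+G(d,p)//B3LYP-D3(BJ)/def2-SVP in the gas phase. The series closes with a reaction energy that comes to -55.8 kcal/mol in electronic energy between the separate, relaxed molecules of the two sides at PBE0-D3(BJ)/def2-TZVP//B3LYP-D3(BJ)/def2-SVP in the gas phase. Outside that comparison, ωB97M-V/def2-TZVP, which benchmarks usually find more accurate, gives this step a barrier of 21.7 kcal/mol and a reaction energy of -52.3 kcal/mol on the same geometries.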